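Question: what happens, bond by bond, in the step `COC(=O)[C:2]#[N+:9][S-:6].CCN(C)[C:3]#[N:8]>>CCN(C)[c:3]1[s:6][n:9][c:2](C(=O)OC)[n:8]1`, where partner A is `COC(=O)[C:2]#[N+:9][S-:6]`, which bears C2, S6 and N9, and partner B is `CCN(C)[C:3]#[N:8]`, which bears C3 and N8?

The answer starts from the frontier orbitals. Partner A has the HOMO of partner A at -6.5 eV at B3LYP-D3(BJ)/def2-SVP and the LUMO of partner A at -2.4 eV at B3LYP-D3(BJ)/def2-SVP. Partner B has the HOMO of partner B at -6.6 eV at B3LYP-D3(BJ)/def2-SVP and the LUMO of partner B at 1.0 eV at B3LYP-D3(BJ)/def2-SVP. Which partner gives electrons to which? Here the gap from the HOMO of partner B to the LUMO of partner A at B3LYP-D3(BJ)/def2-SVP, 4.2 eV, is smaller than the gap from the HOMO of partner A to the LUMO of partner B at B3LYP-D3(BJ)/def2-SVP, 7.5 eV.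

As drawn, from left to right, this step is a 1,3-dipolar cycloaddition of a nitrile sulfide to a cyano group.

The structures set the task. Two bonds form: C2-N8 links C2, which carries the ester group, to N8 of the cyano group, and S6-C3 links the sulfur end of partner A to C3, which carries the amino group with its ethyl and methyl substituents. C2-N9 and N8-C3 are drawn triple in the partners and stand in the ring of the product. The product ring has five atoms. Three questions are open. Do the two new bonds form in one stage or in two? Which of them has come further at the saddle point? What does the ring closure cost?

The bond orders are of Wiberg's kind, in the IAO basis and the charges are IAO charges, at B3LYP-D3(BJ)/def2-SVP. Along the path the bonds change in one stage. The optimised saddle point shows lengths of 1.92 Å for C2-N8 and 3.14 Å for S6-C3 at the transition state. Beside these, the product has a C2-N8 distance of 1.36 Å at the product end of the path and an S6-C3 distance of 1.77 Å. The saddle point carries C2-N8 with a bond order of 0.38 at the transition state and S6-C3 with a bond order of 0.10. C2-N8 has made 30% of its change in bond order, and S6-C3 has made 9% of its change in bond order. Along the path S6-C3 lags behind C2-N8, and the transition state is early.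

How does the motion divide over the two bonds? The saddle point has a single imaginary frequency of 333i cm-1, and of the stretching of the two forming bonds in the imaginary mode, C2-N8 makes up 80%. Do the charges answer the question on electrons? Partner B has given up 0.19 e of charge at the transition state, and partner A has taken up 0.19 e of charge at the transition state.

The level is ωB97M-V/def2-TZVP//B3LYP-D3(BJ)/def2-SVP in the gas phase, the energies are given in enthalpy and a barrier is counted from the complex of the two partners, unless something else is named. What does it cost to bend each partner into shape? The electronic distortion energy of partner B at B3LYP-D3(BJ)/def2-SVP in the gas phase, 1.6 kcal/mol, is smaller than that of partner A, 13.6 kcal/mol. Between the bent partners the calculation gives an electronic interaction energy of -13.7 kcal/mol between the two distorted partners at the transition state at B3LYP-D3(BJ)/def2-SVP in the gas phase. How high is the climb, then? Computed from these structures, the step has a barrier that comes to 14.1 kcal/mol in enthalpy above the complex of the two partners at ωB97M-V/def2-TZVP//B3LYP-D3(BJ)/def2-SVP in the gas phase. And where does the step end? It ends with a -58.9 kcal/mol reaction energy in enthalpy between the minima at the two ends of the path at ωB97M-V/def2-TZVP//B3LYP-D3(BJ)/def2-SVP in the gas phase.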